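`N[c:9]1[n:1]o[c:6](O)[cH:8]1`

The job is to make C6-N1 and to rework C6-C8, C9-C8 and C9-N1 in the same step: `N[c:9]1[n:1]o[c:6](O)[cH:8]1>>N[C:9]1=[CH:8][C@:6]2(O)O[N:1]12`.

In this step a carbon-nitrogen bond forms, an aromatic carbon-carbon bond becomes a double bond, an aromatic carbon-carbon bond becomes a single bond, an aromatic carbon-nitrogen bond becomes a single bond, an aromatic carbon-oxygen bond becomes a single bond and an aromatic nitrogen-oxygen bond becomes a single bond; the steps of its class, steps that start from one molecule, taken from two public data sets and computed anew, all share this pattern of bonds between the same elements. In the steps of one class the same bonds change and the same ones share an atom; the members have at most 10 non-hydrogen atoms.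

The reactant, `N[c:9]1[cH:8][c:6](O)o[n:1]1`, is a five-membered ring of C9, N1, the ring oxygen, C6 and C8. C9 stands between N1 and C8 and carries the amino group. C6 stands between the ring oxygen and C8 and carries the hydroxyl group. C8 carries one hydrogen, and N1 has no substituent. C6 and N1 are one atom apart, with the ring oxygen between them on one side and C8 and C9 on the other.

C6-N1 forms, joining those two atoms directly. C6-C8 drops to a single bond, C9-N1 drops to a single bond, and C9-C8 rises to a double bond.

The product, `N[C:9]1=[CH:8][C@:6]2(O)O[N:1]12`, has two new rings sharing the C6-N1 bond: a three-membered ring of C6, N1 and the oxygen, and a four-membered ring of C6, C8, C9 and N1. C6 is now a stereocentre, holding the hydroxyl group, the ring oxygen, N1 and C8. N1 now has three single bonds, to C9, C6 and the oxygen. C9 bears the amino group on the new double bond, and C8 bears its hydrogen there.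

Electronic energies in the gas phase, barriers from the minimum at the reactant end of the path; both levels on geometries from B3LYP-D3(BJ)/def2-SVP. The barrier of this step: 75.1 kcal/mol at M06-2X/def2-TZVP; 73.9 kcal/mol at ωB97M-V/def2-TZVP; the move, -1.2 kcal/mol. The class's own record, 33 steps computed alike: a median move of -1.3 kcal/mol, eight of ten from -1.9 kcal/mol to -1.1 kcal/mol: this step lies inside that span. The rule to carry over to a next step of this class computed alike: barrier at M06-2X/def2-TZVP plus the class's median gives the barrier at ωB97M-V/def2-TZVP, within 0.6 kcal/mol for eight of ten or more of the steps counted. If nothing is added, this step's barrier at M06-2X/def2-TZVP is 1.2 kcal/mol off the one at ωB97M-V/def2-TZVP; the sum with the median, 73.8 kcal/mol, is 0.1 kcal/mol off, within the allowance. This step belongs to the 33 steps counted.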